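`C[C:3](C)([S@@+:5](c1cccc(F)c1)[CH2-:9])[CH3:2]`

Look at S5, the reacting sulfur, and you find three groups on it: a meta-fluorophenyl ring, the methylene carbon C9, and a tert-butyl group bound through its quaternary carbon C3. S5 carries a formal plus charge, C9 a formal minus charge. What stands next to C3? Two methyl groups and a third methyl carbon, C2, which bears H2 among its three hydrogens. Here is the reaction as drawn: `C[C:3](C)([S@@+:5](c1cccc(F)c1)[CH2-:9])[CH3:2]>>Fc1cccc([S:5][CH3:9])c1.C[C:3](C)=[CH2:2]`. As drawn, from left to right, this step is an alpha',beta elimination of a free sulfonium ylide over five centres, the ylide carbon taking the beta hydrogen, giving an alkene and a sulfide. Which bonds change? The H2-C2 bond breaks and the H2-C9 bond forms, and the C3-S5 bond breaks as well. C2-C3 rises to a double bond. What is new in the products? C9 is now a methyl group on S5 of the sulfide, with no formal charge on either atom, while C2 and C3 are the two alkene carbons, C2 a methylene end and C3 bearing the two methyl groups. On geometries from B3LYP-D3(BJ)/def2-SVP throughout: electronic energies in the gas phase, with barriers from the reactant at its lowest located minimum. At M06-2X/def2-TZVP this step's barrier is 18.1 kcal/mol, at ωB97M-V/def2-TZVP 19.1 kcal/mol: a move by +1.0 kcal/mol. Computed alike, 62 steps of its class show a median move of +1.0 kcal/mol; between +0.7 kcal/mol and +1.2 kcal/mol fall eight of ten moves: this step lies inside that span. The rule to carry over to a next step of this class computed alike: barrier at M06-2X/def2-TZVP plus the class's median gives the barrier at ωB97M-V/def2-TZVP, within 0.3 kcal/mol for eight of ten or more of the steps counted. Taken as it is, this step's barrier at M06-2X/def2-TZVP misses the one at ωB97M-V/def2-TZVP by 1.0 kcal/mol; adding the median gives 19.1 kcal/mol and leaves 0.0 kcal/mol: within the allowance. This step belongs to the 62 steps counted.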